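Let us start with what the forecaster could see, and what not. It had the drawn structures, the list of bonds that change, and the question asked. It had no number from any calculation. You are in the same position for a moment, so look at the reactant, `c1ccc(O[C:9]2=[CH:3][C@@H:1]3CC[C@H:4]2[C:2]3=[O:5])cc1`. A carbonyl carbon, C2, bridges two bridgehead carbons, C1 and C4. On one side of the bridge runs a chain of two methylene groups. On the other side runs the double bond between C3 and C9, and C9 carries the phenoxy group. What has to happen? C1-C2 breaks and C4-C2 breaks, C2 leaves with O5 as `[C-]#[O+]`, and what remains is the diene `C1=CC(Oc2ccccc2)=CCC1`.

How did the forecaster get from there to its guesses? The forecaster reasoned that both bonds to C2 would go in one step, with the released electrons flowing into the ring. It thought the bridge bonds were already bent and well placed to overlap with the neighbouring double bond, so the extrusion should be fairly easy. The forecaster argued that the oxygen on C9 would support positive character next to it, so C4-C2 should stretch further than C1-C2 at the saddle point, though that premise is probably mistaken for C4, since the oxygen's donation through the double bond would support positive character at C1 instead. For the barrier it expected a middling value, since two carbon-carbon bonds would have to lengthen before the forming diene could pay anything back. The forecaster thought the phenoxy group should take something off that value. The transition state was expected to be central.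

Now to the calculation, geometry first. In the optimised structures you meet C1-C2 measuring 1.55 Å at the reactant end of the path and C4-C2 measuring 1.56 Å. Where does the first of these bonds stand at the saddle point? There the optimised geometry has C1-C2 measuring 2.10 Å at the transition state. The forecast of 1.95 Å for C1-C2 was 0.15 Å too short, which counts as a hit. And its partner on the phenoxy side? The same structure has C4-C2 measuring 2.10 Å. On this second length, the forecast of 2.25 Å for C4-C2 was 0.15 Å too long, which counts as a hit. But the two computed lengths are equal, so the guess that C4-C2 would stretch further than C1-C2 did not hold. The motion across the saddle point belongs to a single imaginary frequency of 473i cm-1, and in it C1-C2 makes up 53% of the stretching of the two breaking bonds in the imaginary mode.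

How much bonding is left at that point? A word on definitions before you read on: the charges are IAO charges and the bond orders are of Wiberg's kind, in the IAO basis, at B3LYP-D3(BJ)/def2-SVP. Computed in this way, the bond order of C1-C2 at the transition state, 0.40, and that of C4-C2, 0.40, are about the same. Inside the ring you find a bond order of 1.39 for C1-C3 at the transition state, a bond order of 1.33 for C9-C4 and a bond order of 1.36 for C3-C9. As a measure of progress, the two breaking bonds have made 56% of their change in bond order on average. As to where the saddle point lies on the path, the blind forecast that the transition state would be central holds: the saddle point is central.

That leaves the energies, and you need the convention for them: what follows is free energy (low modes after Grimme, 1 atm) at ωB97M-V/def2-TZVP on geometries from B3LYP-D3(BJ)/def2-SVP in the gas phase wherever nothing else is named, with each barrier counted from the reactant at its lowest located minimum. The two sides of the reaction are separated by a -8.1 kcal/mol reaction energy in free energy (low modes after Grimme, 1 atm) between the separate, relaxed molecules of the two sides at ωB97M-V/def2-TZVP//B3LYP-D3(BJ)/def2-SVP in the gas phase. How high is the climb? The calculation arrives at a barrier in free energy (low modes after Grimme, 1 atm) above the reactant at its lowest located minimum at ωB97M-V/def2-TZVP//B3LYP-D3(BJ)/def2-SVP in the gas phase that comes to 34.7 kcal/mol. The blind forecast of 27.0 kcal/mol for the barrier in free energy (low modes after Grimme, 1 atm) above the reactant at its lowest located minimum at ωB97M-V/def2-TZVP//B3LYP-D3(BJ)/def2-SVP in the gas phase was 7.7 kcal/mol too low.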